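How much does the barrier of this step differ from one level of theory to another?

Start with what the drawing holds: `CC(=O)[C:2]1=[CH:5][CH:4]=[CH:9][C@H:6]1[Si:7](C)(C)C>>CC(=O)[C@:2]1([Si:7](C)(C)C)[CH:5]=[CH:4][CH:9]=[CH:6]1`. Each side has a five-membered carbon ring. On the left, the trimethylsilyl group sits on C6, which also bears one hydrogen, and its ring neighbour C2 bears the acetyl group. On the right, both groups sit on C2, and C6 bears its hydrogen alone. So Si7-C2 forms and Si7-C6 breaks. The ring has to rearrange as well: C2-C5 drops to a single bond, C4-C9 drops to a single bond, C6-C9 rises to a double bond, and C5-C4 rises to a double bond.

As drawn, from left to right, this step is a [1,5]-sigmatropic shift of a silyl group around a cyclopentadiene ring.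

Now to your question. The saddle point and the minima on both sides were optimised at B3LYP-D3(BJ)/def2-SVP. Each of the three other levels is a single point on those geometries. That raises three questions. What does the dispersion term do to the barrier? What happens when only the basis set changes? And what happens at a level where both the functional and the basis set are different? Before any number, we need one convention: unless something else is named, an energy here is an electronic energy at B3LYP-D3(BJ)/def2-SVP in the gas phase, and a barrier is counted from the reactant at its lowest located minimum.

Let us take the shifts first, beginning with the dispersion term. At B3LYP-D3(BJ)/def2-SVP, in electronic energy, the D3(BJ) dispersion term lowers the barrier, counted from the reactant at its lowest located minimum, by 1.6 kcal/mol. Now keep the dispersion term and change the basis set: going from B3LYP-D3(BJ)/def2-SVP to B3LYP-D3(BJ)/def2-TZVP//B3LYP-D3(BJ)/def2-SVP, in electronic energy in the gas phase, moves the barrier, counted from the reactant at its lowest located minimum, by 0.2 kcal/mol, which counts as about the same. Then comes the change of both functional and basis set: going from B3LYP-D3(BJ)/def2-SVP to M06-2X/6-31G(d)//B3LYP-D3(BJ)/def2-SVP, in electronic energy in the gas phase, lowers the barrier, counted from the reactant at its lowest located minimum, by 3.0 kcal/mol.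

With the shifts in mind, turn to the barriers themselves, starting from the level of the geometries and keeping the same order: on the geometries optimised at B3LYP-D3(BJ)/def2-SVP, the saddle point's and those of the minima on both sides, the barrier in electronic energy above the reactant at its lowest located minimum in the gas phase comes to 15.6 kcal/mol at B3LYP-D3(BJ)/def2-SVP, 17.2 kcal/mol at B3LYP/def2-SVP, 15.7 kcal/mol at B3LYP-D3(BJ)/def2-TZVP and 12.6 kcal/mol at M06-2X/6-31G(d).

What about the two ends of the step, the ring with silicon on C6 and the ring with silicon on C2? Take the levels in the same order once more. The calculation starts with a reaction energy in electronic energy between the separate, relaxed molecules of the two sides at B3LYP-D3(BJ)/def2-SVP in the gas phase that comes to 5.4 kcal/mol. Next in line stands a reaction energy in electronic energy between the separate, relaxed molecules of the two sides at B3LYP/def2-SVP//B3LYP-D3(BJ)/def2-SVP in the gas phase that comes to 7.4 kcal/mol. The third entry is a reaction energy in electronic energy between the separate, relaxed molecules of the two sides at B3LYP-D3(BJ)/def2-TZVP//B3LYP-D3(BJ)/def2-SVP in the gas phase that comes to 5.3 kcal/mol. The series closes with a reaction energy in electronic energy between the separate, relaxed molecules of the two sides at M06-2X/6-31G(d)//B3LYP-D3(BJ)/def2-SVP in the gas phase that comes to 3.7 kcal/mol.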